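The reaction as drawn is `C1C[N:1](C[C@H]2CC(CC)(C(=O)O2)CC)CCN1c1ccccc1.[CH3:8][Br:2]>>c1ccc(N2CC[N+:1]([CH3:8])(CC2)C[C@H]2CC(CC)(C(=O)O2)CC)cc1.[Br-:2]`. N1 stands in a ring with a second nitrogen, which carries the phenyl group, and its remaining substituent is a methylene group joined to the lactone ring at the carbon bearing the ring oxygen. C8 carries three hydrogens and Br2. Between the two sides N1-C8 forms and C8-Br2 breaks; on the product side N1 bears a formal positive charge and Br2 stands as bromide. The drawing shows a substitution of halide by a tertiary amine. How high is the barrier of this step, what does the kind of energy do to that number, and from which zero is it counted? For the energies, counting starts at the separate molecules, with gas-phase electronic energy, except where stated. Both geometries and energies stem from OrbMol v2 (a neural network potential). The saddle point of the step carries a barrier of 22.7 kcal/mol in electronic energy above the isolated molecules. Next comes the kind of energy. The treatment of low modes after Grimme gives each vibration an entropy between that of a harmonic oscillator and that of a free rotor, closer to the rotor the softer the vibration, and keeps zero-point energy and enthalpy harmonic. On that treatment the saddle point carries a barrier of 35.4 kcal/mol in free energy (low modes after Grimme, 1 atm and 298 K) above the isolated molecules. The barrier counted from the isolated molecules climbs by 12.7 kcal/mol as free energy is used instead of electronic energy. The count itself remains open: the two partners offer a second zero beside the one used so far. Measured this way the step shows a barrier of 25.3 kcal/mol in electronic energy above the complex of both partners. From the complex of the two partners the electronic barrier is 2.6 kcal/mol higher than from the separated molecules. The free-energy counterpart is a barrier of 28.4 kcal/mol in free energy above the partners' complex. The path was traced from one initial conformer. The potential imitates ωB97M-V/def2-TZVPD.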